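Let us put the two drawings side by side, `C[C:5](=O)[NH:9][C@H:4](C)O` on the left, `[H]/[N:9]=[C:4](\C)O` and `C[CH:5]=O` on the right, and begin where the forecaster began. The forecaster pictured H4 moving as a hydride from C4 across to the acyl carbon C5. It reasoned that a cyclic array as tight as this one would make the hydride travel across a cramped angle, so the climb was expected to be costly. The forecaster thought that the hydroxyl group on C4 should steady the positive character left when the hydride departs. It reasoned that C5 would accept the hydride readily, and that N9 should be repaid for its lost bond by a double bond to C4. The forecaster judged the amide bond to be strong and the imidic acid to be a poor tautomer, so the saddle point was expected to lie toward the product side. A hydride between two carbons should sit about midway, the forecaster argued, but in such a saddle point the new bond should be the tighter of the two. The amide bond was expected to be stretched a good deal, since the forecaster pictured C5 as already close to an aldehyde carbon.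

Now we read the drawings once again before any number. C5-H4 forms, C4-H4 breaks, N9-C5 breaks, and C4-N9 rises to a double bond. The reacting atoms H4, C4, N9 and C5 close a ring of four atoms at the saddle point.

We start with the geometry of the hydrogen in flight. The optimised saddle point has a C5-H4 distance of 1.27 Å at the transition state, and the forecast of 1.35 Å for C5-H4 was 0.08 Å too long, which counts as a hit. For the bond that it leaves, C4-H4 at the transition state, 1.64 Å, is longer than C5-H4, 1.27 Å. Next we turn to the amide bond. It starts from an N9-C5 distance of 1.38 Å at the reactant end of the path, and the calculation finds an N9-C5 distance of 1.65 Å at the transition state. On this stretch, the forecast of 1.90 Å for N9-C5 was 0.25 Å too long.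

How far has each bond come? A word on definitions: charges are IAO charges and bond orders are Wiberg bond orders in the IAO basis, at B3LYP-D3(BJ)/def2-SVP. For the hydrogen's old bond, C4-H4 has covered 74% of the way to its product bond order at the transition state, and for its new one, C5-H4 has covered 65% of the way to its product bond order. For the amide bond, N9-C5 has covered 44% of the way to its product bond order. Over the set, the three forming and breaking bonds have made 61% of their change in bond order on average. The blind forecast that the transition state would be late holds: the saddle point is late.

What moves along the reaction coordinate at that point? The saddle point carries a single imaginary frequency of 945i cm-1, and C4-H4 makes up 68% of the stretching of the three forming and breaking bonds in the imaginary mode.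

That leaves the height. Our convention: energies are given in electronic energy at ωB97M-V/def2-TZVP//B3LYP-D3(BJ)/def2-SVP in the gas phase, unless something else is named, and a barrier is counted from the minimum at the reactant end of the path. The climb comes out as a barrier of 71.8 kcal/mol in electronic energy above the minimum at the reactant end of the path at ωB97M-V/def2-TZVP//B3LYP-D3(BJ)/def2-SVP in the gas phase. The blind forecast of 55.0 kcal/mol for the barrier in electronic energy above the minimum at the reactant end of the path at ωB97M-V/def2-TZVP//B3LYP-D3(BJ)/def2-SVP in the gas phase was 16.8 kcal/mol too low.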